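`O=C1CC/[N+:4](=[CH:3]\c2ccc(Br)cc2)[N-:7]1.[CH2:6]=[O:5]`

Two bonds have to be made here, C3-O5 and N7-C6, in the step `O=C1CC/[N+:4](=[CH:3]\c2ccc(Br)cc2)[N-:7]1.[CH2:6]=[O:5]>>O=C1CC[N:4]2[C@H:3](c3ccc(Br)cc3)[O:5][CH2:6][N:7]12`. No bond is drawn as breaking, but two double bonds are spent: C3-N4 drops to a single bond and O5-C6 drops to a single bond.

The left-hand partner, `O=C1CC/[N+:4](=[CH:3]\c2ccc(Br)cc2)[N-:7]1`, is a five-membered ring of two nitrogens, two methylene carbons and a carbonyl carbon. N4 carries the formal plus charge and N7 the formal minus charge, and the two are bonded to each other. C3 hangs off N4 through the double bond and carries one hydrogen and a para-bromophenyl group. N7 is bonded to the carbonyl carbon of the ring. The other partner, `[CH2:6]=[O:5]`, is formaldehyde, with C6 as its carbon and O5 as its oxygen. The new ring runs N4, C3, O5, C6, N7. In the product, `O=C1CCN2[C@H](c3ccc(Br)cc3)OCN12`, the formal charges are gone and two five-membered rings share the bond between the two nitrogens.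

The step drawn here, read from left to right, is a 1,3-dipolar cycloaddition of an azomethine imine to a carbonyl group.

What the structures leave open is where the atoms stand along the way, how high the climb is and what the step pays back. The level is B3LYP-D3(BJ)/def2-SVP in the gas phase, the energies are given in electronic energy and a barrier is counted from the complex of the two partners, unless something else is named. Bond orders are Wiberg bond orders in the IAO basis and charges are IAO charges.

Take the atoms C3 and O5, and N7 and C6: 23% into the stretch of the path in which the bonds change, the electronic energy at B3LYP-D3(BJ)/def2-SVP in the gas phase stands at 2.8 kcal/mol above the complex of the two partners; C3-O5 is 2.48 Å long (bond order 0.07), N7-C6 is 2.30 Å long (0.18).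

Where does the transition state for making C3-O5 and N7-C6 lie? The transition state lies at 59% of the stretch of the path in which the bonds change. How do C3-O5 and N7-C6 stand at that place? 59% into the stretch of the path in which the bonds change, the electronic energy at B3LYP-D3(BJ)/def2-SVP in the gas phase stands at 8.9 kcal/mol above the complex of the two partners; C3-O5 is 2.08 Å long (bond order 0.29), N7-C6 is 1.83 Å long (0.55).

How high is the climb over which C3 meets O5 and N7 meets C6? The step has a barrier that comes to 8.9 kcal/mol above the complex of the two partners, in electronic energy at B3LYP-D3(BJ)/def2-SVP in the gas phase. Beside it stands a barrier that comes to 7.4 kcal/mol above the complex of the two partners, in electronic energy at ωB97M-V/def2-TZVP//B3LYP-D3(BJ)/def2-SVP in the gas phase.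

Is the transition state for C3-O5 and N7-C6 early, central or late? Early or late is judged here by the bond orders: on average the two forming bonds have come 42% of their way at the transition state (early under 40%, late over 60%), which makes it central; the place on the way, in per cent of the stretch, is a second measure. The path has a single stage.

Now look again at C3-O5 and N7-C6, the two bonds the step has to make. 97% into the stretch of the path in which the bonds change, the electronic energy at B3LYP-D3(BJ)/def2-SVP in the gas phase stands at 10.2 kcal/mol below the complex of the two partners; C3-O5 is 1.49 Å long (bond order 0.87), N7-C6 is 1.50 Å long (0.92). The point at 97% of that stretch is not the path's end: its energy stands 7.7 kcal/mol above the minimum at the product end of the path. The calculation finds a reaction energy of -17.9 kcal/mol between the minima at the two ends of the path, in electronic energy at B3LYP-D3(BJ)/def2-SVP in the gas phase. On the same geometries the more reliable ωB97M-V/def2-TZVP gives this step a reaction energy of -25.2 kcal/mol.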